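The forecaster had before it the two drawn sides of one step, the list of bonds that change, and the level and medium of the calculation; it had no length, no bond order and no energy. The reactant is `C/[C:3](=N\N)[NH:7][NH:2][CH:4]=O`, and the products are `C/[C:3](=N\N)[CH:4]=O` and `[H]/[N:2]=[N:7]/[H]`. Read off these drawings, C3 carries a methyl group and a carbon-nitrogen double bond, and it is tied through the two linked nitrogens N7 and N2 to the formyl carbon C4. Between reactant and products, C3-C4 forms, N7-C3 breaks and N2-C4 breaks. The two nitrogens leave as a molecule of their own, each with one hydrogen. The four reacting atoms make up a ring of four at the saddle point.

The forecaster reasoned that a lone pair on N7 would be shared with the neighbouring imine. It reasoned, mistakenly, that this sharing should weaken N7-C3 and let it stretch readily; such sharing in fact gives the bond partial double-bond character and strengthens it. The forecaster pictured N2-C4 as an amide-like bond, and it thought that the carbonyl group next to it would stiffen that bond. An uneven transition state was therefore expected, with N7-C3 stretched beyond N2-C4. On the barrier, the forecaster argued that two bonds to carbon would be given up for one new bond. It thought that the growing double bond between the nitrogens would repay only part of that cost at the transition state. The forecaster judged that the new carbon-carbon bond and the nitrogen-nitrogen double bond in the products should keep the overall energy change limited, so it expected a central transition state.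

Bond orders (Wiberg, IAO basis) and IAO charges are ours, at B3LYP-D3(BJ)/def2-SVP on the geometries of the RGD1 data set. The saddle point and the energies are that set's own: electronic energies at B3LYP-D3/TZVP in the gas phase, each side as the set optimised it, each molecule on its own. The set assigned the saddle point to this reaction with a trained classifier, and it reports no path followed from it at a DFT level.

The geometry comes before the energies. For the four-membered arrangement the calculation gives lengths of 1.81 Å for C3-C4 and 1.99 Å for N7-C3 and 1.62 Å for N2-C4 at the transition state. Between the two nitrogens it gives an N7-N2 bond order of 1.33. On the two carbon-nitrogen bonds set side by side: the bond order of N7-C3 at the transition state, 0.41, is smaller than that of N2-C4, 0.71. The share of change that each bond has made is the next question: C3-C4 stands at 58% of its change in bond order at the transition state, and N7-C3 stands at 61% of its change in bond order. For the third bond, N2-C4 stands at 41% of its change in bond order. Across the set, the three forming and breaking bonds have made 53% of their change in bond order on average.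

The charges describe the same picture. On the carbons the calculation gives a charge of 0.04 e on C3 and a charge of 0.25 e on C4. On the nitrogens it gives a charge of -0.22 e on N7 and a charge of -0.27 e on N2.

Now the energies. The calculation gives a barrier of 97.1 kcal/mol above the reactant. For the step as a whole it gives a 36.6 kcal/mol reaction energy. For the back reaction it gives a reverse barrier above the separate products that comes to 60.5 kcal/mol.

The verdicts can be taken item by item. On the bond at the hydrazone carbon: the blind forecast of 2.05 Å for N7-C3 at the transition state is 0.06 Å longer than the calculated value and counts as a hit. On the bond at the formyl carbon: the forecast of 1.95 Å for N2-C4 is 0.33 Å longer than the calculated value. On the position of the saddle point: the blind forecast that the transition state would be central holds: this is a central transition state. On the height of the barrier: the blind forecast of 50.0 kcal/mol for the barrier lies 47.1 kcal/mol under the calculated value.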